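`C/[CH:4]=[CH:1]/[CH:5]=[CH:7]/C#N.FC(F)(F)[CH:3]=[O:2]`

Student: If I swap the methyl group on the aldehyde carbon for a trifluoromethyl group, what happens to the barrier of this ring closure, and what does the saddle point look like in each case?

Begin with the bonds. C4-C3 forms and C7-O2 forms. Between these ends, C4-C1 drops to a single bond, C5-C7 drops to a single bond, C1-C5 rises to a double bond, and C3-O2 drops to a single bond. The reacting atoms make a ring of six at the transition state, endo in both members. For the trifluoromethyl member the whole change reads `C/[CH:4]=[CH:1]/[CH:5]=[CH:7]/C#N.FC(F)(F)[CH:3]=[O:2]>>C[C@H:4]1[CH:1]=[CH:5][C@@H:7](C#N)[O:2][C@H:3]1C(F)(F)F`.

The diene `C/C=C/C=C/C#N` is the same molecule in both reactions. The aldehyde is `[O:2]=[CH:3]C(F)(F)F` in one and `C[CH:3]=[O:2]` in the other. The group that varies stands on C3, an atom that itself receives a new bond, and C3 is directly joined to O2, the atom at the end of the other new bond. That leaves three questions. How high is each barrier? How long are the two new bonds at each saddle point? Where does each reaction end in energy?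

A word on conventions before any energy: what follows is electronic energy at ωB97M-V/def2-TZVP on geometries from B3LYP-D3(BJ)/def2-SVP in the gas phase wherever nothing else is named, with each barrier counted from the separated molecules. With that settled, the calculation finds that from the methyl member to the trifluoromethyl member the barrier in electronic energy above the separated molecules at ωB97M-V/def2-TZVP//B3LYP-D3(BJ)/def2-SVP in the gas phase goes down by 7.9 kcal/mol, from 30.2 kcal/mol to 22.3 kcal/mol.

Now the two saddle points, one bond at a time. The group stands on C3. The bond to ask about at once is C4-C3. The trifluoromethyl member shows C4-C3 at 1.96 Å and C7-O2 at 2.08 Å at the transition state of the trifluoromethyl member. The methyl member shows C4-C3 at 1.98 Å and C7-O2 at 2.00 Å at the transition state of the methyl member. To speak of how far a bond has come we need a definition: by bond order is meant the Wiberg bond order in the IAO basis, at B3LYP-D3(BJ)/def2-SVP. Side by side, the two members are about the same in the C4-C3 distance and the share of its change in bond order that C4-C3 has made, all at the transition state.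

Next comes the bond at the oxygen end, one atom away from the varied group. In length, C7-O2 at the transition state of the trifluoromethyl member, 2.08 Å, is longer than that bond at the transition state of the methyl member, 2.00 Å. In bond order, the share of its change in bond order that C7-O2 has made at the transition state of the trifluoromethyl member, 33%, is smaller than that at the transition state of the methyl member, 39%. As for the place of the saddle point along the path, the transition state is central in both members.

Then the end of the step, the six-membered ring `C[C@H]1C=C[C@@H](C#N)O[C@H]1C(F)(F)F` or `C[C@@H]1C=C[C@H](C#N)O[C@@H]1C`. In the computed energies of the two sides, the reaction energy in electronic energy between the separate, relaxed molecules of the two sides at ωB97M-V/def2-TZVP//B3LYP-D3(BJ)/def2-SVP in the gas phase for the methyl member, -19.0 kcal/mol, is higher than that for the trifluoromethyl member, -25.8 kcal/mol.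

You may also ask how the two members stand when the energies come from the geometry's own method. There, the barrier in electronic energy above the separated molecules at B3LYP-D3(BJ)/def2-SVP in the gas phase for the methyl member, 25.8 kcal/mol, is higher than that for the trifluoromethyl member, 16.5 kcal/mol.

Which length at the transition state goes along with the barrier in this pair?

In this pair the lower barrier in electronic energy above the separated molecules at ωB97M-V/def2-TZVP//B3LYP-D3(BJ)/def2-SVP in the gas phase goes with the longer C7-O2 distance at the transition state.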